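Which bonds have to be made and broken in `N#C[C:6]1(C#N)[CH2:7][N:9]1c1ccc(-c2ccccn2)cc1>>N#C[C-:6](C#N)[N+:9](c1ccc(-c2ccccn2)cc1)=[CH2:7]`, and what barrier does the calculation give for this step?

The step drawn here, read from left to right, is a ring opening of an aziridine to an azomethine ylide.

C6-C7 is the one bond that has to be broken. N9-C7 is the bond that changes its order: it rises to a double bond. These two bonds share C7, and every other bond between heavy atoms is drawn alike on both sides of the arrow. That includes the single bond that joins C6 to N9.

Now look at the reactant atom by atom. It is a three-membered ring of C6, C7 and N9. C6 has four neighbours: the carbons of two cyano groups, then C7 and N9. It carries no hydrogen. C7 is a methylene carbon, with two hydrogens and its two ring neighbours. N9 has three neighbours and no formal charge: C6, C7 and the carbon of a benzene ring. At the position opposite N9, that benzene ring carries a pyridine ring, joined through the carbon next to the pyridine nitrogen. No charge is drawn anywhere in the reactant, and no hydrogen moves in this step: one molecule gives one molecule.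

What is new in the product is an open chain in place of the ring. C7 is now a methylene end on a double bond to N9, N9 bears a formal positive charge, and C6, with three neighbours, bears a formal negative charge.

The geometries come from B3LYP-D3(BJ)/def2-SVP; the barriers, electronic energies in the gas phase, count from the reactant at its lowest located minimum.

This step's barrier reads 24.1 kcal/mol at B3LYP-D3(BJ)/def2-SVP and 32.3 kcal/mol at ωB97M-V/def2-TZVP, a move by +8.2 kcal/mol.

That move has a median of +8.1 kcal/mol in its class (57 steps computed alike) and runs from +7.3 kcal/mol to +8.3 kcal/mol in eight of ten: this step lies inside that span.

In eight of ten or more of these steps the class's median, added to the barrier at B3LYP-D3(BJ)/def2-SVP, gave the barrier at ωB97M-V/def2-TZVP to within 0.8 kcal/mol: on a next step of the class computed alike allow for that much.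

This step's own sum, 32.2 kcal/mol, misses its barrier at ωB97M-V/def2-TZVP by 0.1 kcal/mol: within the allowance.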